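A forecaster's eye would go straight to the sulfinyl group beside a ring hydrogen. The step as drawn is `CC(C)[C:8]1([S@@:6](C)=[O:5])CC[CH2:4]1>>CC(C)[C:8]1=[CH:4]CC1.C[S:6][OH:5]`. The step drawn here, read from left to right, is a sulfoxide syn elimination. The reactant contains a four-membered carbon ring. C8 bears an isopropyl group, the sulfur S6 and two ring carbons, and S6 bears a methyl group and the oxygen O5. C4 is the ring neighbour of C8 and carries H4. Across the arrow, H4-O5 forms, H4-C4 and C8-S6 break, S6-O5 drops to a single bond, and C4-C8 rises to a double bond.

The forecaster pictured O5 reaching back to C4 and plucking H4 in the same motion in which C8-S6 would let go. The forecaster reasoned that the full substitution at C8 would weaken C8-S6 and ease its departure. It expected the alkyl groups on the new double bond to push the barrier down as well. Against that, the forecaster thought that a planar alkene carbon would be costly in a four-membered ring. The forecaster assumed that the ring would hold H4 within reach of the sulfinyl group at small conformational cost. The forecaster concluded that the weakened bond and the costly ring would largely offset each other in the barrier. For the hydrogen transfer, the forecaster judged O5 a decent base and H4-C4 an ordinary bond to a ring carbon. It reasoned that H4 should sit roughly midway between C4 and O5. H4-C4 should be clearly stretched at the saddle point, and H4-O5 should still be somewhat longer than in the product. The forecaster concluded that the transition state would be central, with C8-S6 partly broken and the new double bond partly formed.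

The calculation locates a saddle point for this step with a single imaginary frequency of 1049i cm-1. Unless the sentence names something else, read every energy as electronic energy at ωB97M-V/def2-TZVP on geometries from B3LYP-D3(BJ)/def2-SVP in the gas phase and every barrier as measured from the minimum at the reactant end of the path. The height of that saddle point comes out as a 37.9 kcal/mol barrier in electronic energy above the minimum at the reactant end of the path at ωB97M-V/def2-TZVP//B3LYP-D3(BJ)/def2-SVP in the gas phase. The blind forecast of 29.0 kcal/mol for the barrier in electronic energy above the minimum at the reactant end of the path at ωB97M-V/def2-TZVP//B3LYP-D3(BJ)/def2-SVP in the gas phase turned out 8.9 kcal/mol too low. The step as a whole carries a 15.8 kcal/mol reaction energy in electronic energy between the minima at the two ends of the path at ωB97M-V/def2-TZVP//B3LYP-D3(BJ)/def2-SVP in the gas phase.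

The geometry of the transfer comes next, beginning at the carbon that gives up the hydrogen. This bond starts with H4-C4 at 1.10 Å at the reactant end of the path, and the saddle point has H4-C4 at 1.32 Å at the transition state. The forecast of 1.36 Å for H4-C4 turned out 0.04 Å too long, which counts as a hit. On the oxygen side, the optimised structure has H4-O5 at 1.28 Å. The forecast of 1.27 Å for H4-O5 turned out 0.01 Å too short, which counts as a hit. The path then reaches H4-O5 at 0.98 Å at the product end of the path. The bond to sulfur starts with C8-S6 at 1.88 Å at the reactant end of the path and stands with C8-S6 at 2.52 Å at the transition state. The imaginary mode itself divides its stretching between the two bonds to hydrogen: of the stretching of the three forming and breaking bonds in the imaginary mode, H4-O5 makes up 53%. For the bond to carbon, of the stretching of the three forming and breaking bonds in the imaginary mode, H4-C4 makes up 47%. For the bond to sulfur, of the stretching of the three forming and breaking bonds in the imaginary mode, C8-S6 makes up 0%.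

Electron density also moves along the path. The charges are IAO charges and the bond orders are of Wiberg's kind, in the IAO basis, at B3LYP-D3(BJ)/def2-SVP. The sulfur S6 has a charge of 1.01 e on S6 at the reactant end of the path and then a charge of 0.57 e on S6 at the transition state. The oxygen O5 goes with a charge of -0.88 e on O5 at the reactant end of the path and then a charge of -0.70 e on O5 at the transition state. The migrating H4 shows a charge of 0.14 e on H4 at the reactant end of the path and then a charge of 0.23 e on H4 at the transition state. At the ring, C8 has a charge of -0.09 e on C8 at the reactant end of the path and then a charge of 0.05 e on C8 at the transition state.

The bond orders at the saddle point complete the picture, with an H4-C4 bond order of 0.48, an H4-O5 bond order of 0.41 and a C8-S6 bond order of 0.34. The ring bond that becomes the alkene carries a C4-C8 bond order of 1.32. Along the path the bonds change in one stage, and along the path H4-C4 and H4-O5 change together. H4-C4 and H4-O5 are about equally far along at the transition state: H4-C4 has made 51% of its change in bond order at the transition state, and H4-O5 has made 49% of its change in bond order. For the bond to sulfur, C8-S6 has made 59% of its change in bond order. Over all three, the three forming and breaking bonds have made 53% of their change in bond order on average, with a synchronicity of 0.95 at the transition state. The blind forecast that the transition state would be central holds: the saddle point is central.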